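In `CC(=O)O/[CH:1]=[CH:3]/[CH:8]=[CH2:4].c1ccc([CH:6]=[S:5])cc1>>CC(=O)O[C@H:1]1[CH:3]=[CH:8][CH2:4][S:5][C@H:6]1c1ccccc1` the two bonds that form are C1-C6, joining the carbon with the acetate ester to the carbon with the phenyl ring, and C4-S5, joining the methylene end to the sulfur; C1-C3, C8-C4 and C6-S5 each drop to a single bond. The step drawn here, read from left to right, is a hetero-Diels-Alder reaction of a diene with a thiocarbonyl compound. On the left stands a chain of four carbons, C1, C3, C8 and C4, with double bonds at C1-C3 and C8-C4 and a single bond at C3-C8 between them. The chain end C1 carries one hydrogen and the oxygen of the acetate ester, while the other chain end, C4, carries two hydrogens. The second molecule is thiobenzaldehyde, whose carbon C6 carries the phenyl ring and one hydrogen and is doubly bonded to the sulfur atom S5. On the right there is one molecule, a six-membered ring with one sulfur atom, running C1, C3, C8, C4, S5, C6 and back to C1. C3-C8 rises to a double bond, the one double bond of this ring. S5 has two carbon neighbours in the product, C4 and C6. C1 and C6 are neighbours in the ring, each carries four different substituents, and the product is drawn with a defined configuration at both. The geometries come from B3LYP-D3(BJ)/def2-SVP and stay the same at both levels; by reaction energy is meant the difference between the separate, relaxed molecules of the two sides; all energies are electronic energies in the gas phase. This step's reaction energy is -22.4 kcal/mol at B3LYP/def2-SVP and -35.0 kcal/mol at B3LYP-D3(BJ)/def2-SVP: the reaction energy shifts by -12.6 kcal/mol. In this class, with 160 steps counted, the median shift is -11.5 kcal/mol and eight of ten fall between -14.2 kcal/mol and -7.9 kcal/mol; among those counted, this step lies inside that span. With a further step of this class in hand, its reaction energy at B3LYP/def2-SVP less 11.5 kcal/mol stands for the one at B3LYP-D3(BJ)/def2-SVP, usually to within 3.6 kcal/mol, that span's farthest reach from its median; that margin is on the change of level alone. Applied to this step, the rule turns -22.4 kcal/mol into -33.9 kcal/mol (less 11.5 kcal/mol), where B3LYP-D3(BJ)/def2-SVP gives -35.0 kcal/mol; the difference, 1.1 kcal/mol, is inside the margin; the rule aside, 12.6 kcal/mol separates the value at B3LYP/def2-SVP from the value at B3LYP-D3(BJ)/def2-SVP.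

How often such an estimate holds was counted on some computed cases of the class; for further cases it may hold less often.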